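The bonds to make and break, read off `C[C:6](=[O:9])[C@H:1](C1CCCC1)[SiH3:5]>>C/[C:6]([O:9][SiH3:5])=[CH:1]\C1CCCC1`: Si5-O9 forms and Si5-C1 breaks. As drawn, from left to right, this step is a 1,3-shift of a silyl group from carbon to oxygen. The reactant is a methyl ketone. C6 is the carbonyl carbon: it carries the methyl group, the double bond to O9 and a single bond to C1. C1 is a stereocentre as drawn, with four different substituents: the silyl group through Si5, a hydrogen, a cyclopentyl ring and the carbonyl carbon C6. Si5 carries three hydrogens, and C1 is its fourth partner. In the reactant, O9 is bonded to C6 alone. The product is a silyl enol ether. C1-C6 rises to a double bond, C6-O9 drops to a single bond, and O9 now bridges C6 and Si5. C1 now bears a hydrogen and the cyclopentyl ring on the new double bond, C6 the methyl group and O9. The methyl group and the cyclopentyl ring are drawn cis across that double bond. On geometries from B3LYP-D3(BJ)/def2-SVP throughout: electronic energies in the gas phase, with barriers from the reactant at its lowest located minimum. This step's barrier reads 27.3 kcal/mol at M06-2X/def2-TZVP and 26.6 kcal/mol at ωB97M-V/def2-TZVP, a move by -0.7 kcal/mol. Eight of ten of the 169 steps of its class computed alike show a move between -1.0 kcal/mol and -0.4 kcal/mol, with a median of -0.7 kcal/mol: this step lies inside that span. What carries over to a next step computed alike is the barrier at M06-2X/def2-TZVP plus the class's median, with an allowance of 0.3 kcal/mol, as an estimate of the barrier at ωB97M-V/def2-TZVP: of the steps counted, eight of ten or more bear that out. This step itself: 27.3 kcal/mol at M06-2X/def2-TZVP against 26.6 kcal/mol at ωB97M-V/def2-TZVP, 0.7 kcal/mol apart; with the median added 26.6 kcal/mol, 0.0 kcal/mol apart: within the allowance. This step does not belong to the 169 steps counted.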